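`Br/[CH:7]=[CH:5]/[CH2:8][O:3][CH:1]=[CH2:4]`

Two bonds carry this rearrangement: C4-C7 forms and O3-C8 breaks. The starting material is the allyl vinyl ether `Br/[CH:7]=[CH:5]/[CH2:8][O:3][CH:1]=[CH2:4]`, with bromine on C7, the outer carbon of the allyl double bond. The product is the aldehyde `Br[C@H:7]([CH2:4][CH:1]=[O:3])[CH:5]=[CH2:8]`, in which C7 has become a carbon with four different neighbours, bearing the bromine, the new link to C4 and a vinyl group.

The other four bonds of the chain change their order as drawn. C1-O3 rises to a double bond and gives the aldehyde carbonyl. C8-C5 rises to a double bond and gives the new terminal alkene. C4-C1 drops to a single bond, and C5-C7 drops to a single bond. Going round from C4 through C1, O3, C8 and C5 to C7, the reacting atoms form a ring of six at the transition state, and the calculation has it in the boat shape.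

That leaves the questions a chemist wants settled. How high is the barrier? Where on the path does the top lie? Do the carbon-oxygen bond and the new carbon-carbon bond change in step, or does one run in front of the other?

Some conventions come before any number. For the energies, barriers are counted from the minimum at the reactant end of the path; unless something else is named they are given in electronic energy, in the gas phase, at B3LYP-D3(BJ)/def2-SVP. For what is said of the bonds themselves, the bond orders are of Wiberg's kind, in the IAO basis.

Now walk along the path from the ether end. The pair to watch on the way up is the distance between C4 and C7 against the length of O3-C8. In the calculation, at 23% of the stretch of the path in which the bonds change the electronic energy at B3LYP-D3(BJ)/def2-SVP in the gas phase is 27.1 kcal/mol above the minimum at the reactant end of the path, with C4-C7 at 2.57 Å (bond order 0.11), O3-C8 at 1.77 Å (0.65).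

Next comes the top of the profile. Its height comes out as a 31.9 kcal/mol barrier in electronic energy above the minimum at the reactant end of the path at B3LYP-D3(BJ)/def2-SVP in the gas phase. A single-point energy on the same geometries gives a 38.2 kcal/mol barrier in electronic energy above the minimum at the reactant end of the path at ωB97M-V/def2-TZVP//B3LYP-D3(BJ)/def2-SVP in the gas phase. As for its place, the transition state comes at 42% of the stretch of the path in which the bonds change.

What is the sequence of the two bonds? Over the whole course, along the path C4-C7 lags behind O3-C8. Each bond also has a midpoint of its own. For the bond to oxygen, O3-C8 reaches half of its change at 35% of the stretch of the path in which the bonds change. For the new carbon-carbon bond, C4-C7 reaches half of its change at 57% of that stretch.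

The last thing to look at is the aldehyde end of the path, where C7 carries its new neighbour and O3 has parted from C8. There the same two distances tell how things stand: at 99% of the stretch of the path in which the bonds change the electronic energy at B3LYP-D3(BJ)/def2-SVP in the gas phase is 2.0 kcal/mol above the minimum at the reactant end of the path, with C4-C7 at 1.68 Å (bond order 0.92), O3-C8 at 2.46 Å (0.03).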